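`[c:8]1(C#N)c(O)n[n:9][c:11]([c:3]1-[c:10]1[cH:6]cccc1Cl)-[c:7]1[cH:2]ccc[c:4]1[Cl:5]`

Here is a central pyridazine ring with a phenyl ring on each of its neighbouring carbons, C11 and C3, each joined by a single bond between ring carbons: `[c:8]1(C#N)c(O)n[n:9][c:11]([c:3]1-[c:10]1[cH:6]cccc1Cl)-[c:7]1[cH:2]ccc[c:4]1[Cl:5]`. The nitrile on C8 and the hydroxyl on the carbon next to it sit on the far side of the pyridazine, away from the C7-C11 joint. The ring joined through C10 carries a chlorine on a carbon beside that joint, and it stands directly next door to the ring joined through C7.

The start and the end share the same drawing, with no bond made or broken, and my interest here is the ring on C11. The motion is a turn around the bond between two aromatic rings, through the plane. Next to the axis, C4 bears a chlorine, C2 bears a hydrogen, C3 bears an aryl ring and N9 is bare. The source of both energies and geometries is a neural network potential, OrbMol v2.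

Picture the pyridazine held still while the C7 ring swings about its joint. The drawing leaves several things open. How far out of the pyridazine plane does the ring sit before it moves, and where does it settle afterwards? When the rings share a plane, which atoms have to pass which? How tight do the contacts get on each edge? Does the joint stretch or its angle open to make room? Does the neighbouring ring on C3 stay put? And what does the whole passage cost?

Take the shape first. The twist about C7-C11 is about 80° at the outset, 0° at the top and about 60° at the finish. The torsion C4-C7-C11-C3 is 180° at the top. In the flat form C4 lines up with N9, and C2 with C3. On the edge where C4 faces N9, the closest contact at the top is Cl5···N9 at 2.80 Å. At the top, where C2 meets C3, H2···C10 is down to 2.15 Å. C7-C11 reads 1.50 Å at the top, against 1.49 Å at the outset and 1.49 Å at the finish. The angle C2-C7-C11 is 120° at all three points. The potential was fitted to ωB97M-V in def2-TZVPD. A turn about C3-C10 comes with the motion.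

Now the cost. Counting starts at the first minimum, with gas-phase electronic energy, except where stated. The passage goes over a saddle point 13.5 kcal/mol above the start in electronic energy and carries a free energy barrier of 14.3 kcal/mol at 298 K (low modes treated after Grimme). The path began from a single initial conformer. The end minus the start comes to 0.9 kcal/mol in electronic energy, and the two count as level. In free energy at 298 K the end lies at 1.4 kcal/mol against the start. Only this passage was computed, not the one that brings C4 past C3.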